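Exam question: in the step `CC[S:6]([CH2:3][CH3:2])=[N:9]C(=O)c1ccoc1>>[CH2:2]=[CH2:3].CC[S:6][NH:9]C(=O)c1ccoc1`, which bonds change, and how high is its barrier?

In the reactant `CC[S:6]([CH2:3][CH3:2])=[N:9]C(=O)c1ccoc1`, S6 carries two ethyl groups and is drawn with a double bond to N9. Neither atom bears a formal charge as drawn. One ethyl group is the reacting one: its methylene carbon C3 is bonded to S6, and its methyl carbon C2 bears three hydrogens, among them H2. N9 bears no hydrogen; its other neighbour is a carbonyl carbon, and that carbon is bonded to position three of a furan ring.

The step drawn here, read from left to right, is a syn elimination of a sulfilimine over five centres, the nitrogen taking the beta hydrogen, giving an alkene and a sulfenamide.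

The five centres are N9, S6, C3, C2 and H2, and C2 is the beta carbon counted from S6. In the same step, H2-C2 breaks, H2-N9 forms and C3-S6 breaks, while C2-C3 rises to a double bond. That double bond is what is new in ethene, `[CH2:2]=[CH2:3]`. In the sulfenamide `CC[S:6][NH:9]C(=O)c1ccoc1`, S6 now bears one ethyl group and a single bond to nitrogen, and N9 now bears the former H2.

Harmonic frequencies, geometries and energies all come from B3LYP-D3(BJ)/def2-SVP, gas phase; both barriers are heights above the reactant at its lowest located minimum; throughout this class one molecule passes through the saddle point. To the electronic barrier is added the change in zero-point energy, the energy that a molecule's vibrations keep even at absolute zero. The electronic barrier of this step, 26.7 kcal/mol, becomes 22.8 kcal/mol with zero-point energy: the correction amounts to -3.9 kcal/mol. A median correction of -3.7 kcal/mol comes from 95 counted steps of the class; the range -3.9 kcal/mol to -3.5 kcal/mol covers four of five; the step told here lies at the lower end of that range. With only the electronic barrier of a further step in hand: take off 3.7 kcal/mol, keep 0.2 kcal/mol as margin; at least four of five counted steps lay inside. For this step the median correction gives 23.0 kcal/mol, the computed barrier 22.8 kcal/mol: a gap of 0.2 kcal/mol, inside the margin. B3LYP-D3(BJ)/def2-SVP puts this step's electronic barrier too low: on the same geometries ωB97M-V/def2-TZVP gives 36.2 kcal/mol.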